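I start with the drawing. The step is `[H]/[N:1]=[N+:5](/[C:3](N)=O)[CH2-:8]>>[H]/[N:1]=[N:5]\[CH2:8][C:3](N)=O`. On the left, N5 carries the formal positive charge and has three neighbours. N1 bears the hydrogen. C3 is a carbonyl carbon with an amino group on it. C8 is a methylene end with the formal negative charge. On the right, both formal charges are gone, and C3 is bonded to C8 in place of N5. So C8-C3 forms and C3-N5 breaks. The carbonyl carbon moves with its amino group from N5 to the neighbouring C8. That is one bond made and one bond lost, and I commit to that reading.

Now the saddle point. Three of the four labelled atoms form a ring at the transition state, and a bond that changes only in its computed order, N1-N5, lies outside it. The geometry belongs to one level: the saddle point and the minima on both sides were optimised at B3LYP-D3(BJ)/def2-SVP. Every other level here is a single point on those geometries. Two things are open. How high is the barrier at each level? How far does the number differ from one level to the next?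

One thing I fix before any energy: barriers are counted from the minimum at the reactant end of the path; unless something else is named they are given in electronic energy, in the gas phase, at B3LYP-D3(BJ)/def2-SVP. I begin at the geometry's own level. The carbonyl carbon has to pass a 37.4 kcal/mol barrier in electronic energy above the minimum at the reactant end of the path at B3LYP-D3(BJ)/def2-SVP in the gas phase. For the whole step the calculation gives a reaction energy of -19.5 kcal/mol in electronic energy between the minima at the two ends of the path at B3LYP-D3(BJ)/def2-SVP in the gas phase.

Next I take B3LYP/def2-SVP. The climb comes out as a 37.2 kcal/mol barrier in electronic energy above the minimum at the reactant end of the path at B3LYP/def2-SVP//B3LYP-D3(BJ)/def2-SVP in the gas phase. The whole step stands at a reaction energy of -19.8 kcal/mol in electronic energy between the minima at the two ends of the path at B3LYP/def2-SVP//B3LYP-D3(BJ)/def2-SVP in the gas phase. In electronic energy in the gas phase, the change from B3LYP-D3(BJ)/def2-SVP to B3LYP/def2-SVP//B3LYP-D3(BJ)/def2-SVP moves the barrier, counted from the minimum at the reactant end of the path, by 0.3 kcal/mol, which counts as about the same.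

Now I change functional and basis set at once and go to ωB97M-V/def2-TZVP. Here the climb is a 36.8 kcal/mol barrier in electronic energy above the minimum at the reactant end of the path at ωB97M-V/def2-TZVP//B3LYP-D3(BJ)/def2-SVP in the gas phase. For the whole step I get a reaction energy of -25.2 kcal/mol in electronic energy between the minima at the two ends of the path at ωB97M-V/def2-TZVP//B3LYP-D3(BJ)/def2-SVP in the gas phase. In electronic energy in the gas phase, the change from B3LYP-D3(BJ)/def2-SVP to ωB97M-V/def2-TZVP//B3LYP-D3(BJ)/def2-SVP moves the barrier, counted from the minimum at the reactant end of the path, by 0.7 kcal/mol, which counts as about the same.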